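`C[C:4]#[N+:5][C-:9](c1ccccc1F)[CH:10]=[C:6](C)[CH3:1]`

The bonds to be made and broken are H1-C4, which forms, and H1-C1, which breaks, in the reaction `C[C:4]#[N+:5][C-:9](c1ccccc1F)[CH:10]=[C:6](C)[CH3:1]>>C/[CH:4]=[N:5]/[C:9](c1ccccc1F)=[CH:10]\[C:6](C)=[CH2:1]`. The step drawn here, read from left to right, is a [1,6] shift of hydrogen from a methyl group, cis to the dipole on the far carbon of the vinyl group, to the nitrile carbon of a C-vinyl nitrile ylide, giving a 2-azatriene. The reactant is a neutral molecule drawn with two formal charges, plus on N5 and minus on C9. C4 carries a methyl group and no hydrogen, and a triple bond joins it to N5. N5 has a single bond to C9. C9 bears a phenyl ring with fluorine ortho to the point of attachment, and its remaining bond goes to C10. C10 carries one hydrogen and a double bond to C6. C6 bears two methyl groups, and the carbon of one of them is C1, which holds H1 and two further hydrogens. The chain of bonds from C1 to C4 runs through C6, C10, C9 and N5, with C1 and C4 at its two ends. Along this chain, in the same step, C1-C6 rises to a double bond, C6-C10 drops to a single bond, and C10-C9 rises to a double bond. New in the product are the hydrogen on C4, whose link to N5 is now a double bond, and the terminal methylene at C1; N5 and C9 bear no formal charge. The two barriers are taken from the reactant at its lowest located minimum; one level serves throughout, B3LYP-D3(BJ)/def2-SVP in the gas phase, for geometries and harmonic frequencies too; in this class one molecule passes through the saddle point. The energy that vibrations keep at absolute zero, the zero-point energy, differs between starting point and saddle point: that difference is added to the electronic barrier. The correction of -2.3 kcal/mol carries this step's electronic barrier, 11.5 kcal/mol, to the barrier with zero-point energy, 9.2 kcal/mol. Over 166 counted steps of the class: a median correction of -2.2 kcal/mol, -2.5 kcal/mol to -2.0 kcal/mol for four in five; this step's correction lies inside that range. Expect a further step's barrier with zero-point energy to be its electronic barrier less 2.2 kcal/mol, with a margin of 0.3 kcal/mol, as in at least four of five counted steps of the class. Applied here the rule yields 9.3 kcal/mol, the calculation 9.2 kcal/mol; that leaves 0.1 kcal/mol, which is inside the margin.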